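The fluoro member is `C[C:8]1(C)[O:2][CH:9]=[C:4]1F>>C[C:8](C)=[C:4](F)[CH:9]=[O:2]`, and the 4-nitrophenyl member is `C[C:8]1(C)[O:2][CH:9]=[C:4]1c1ccc([N+](=O)[O-])cc1>>C[C:8](C)=[C:4](c1ccc([N+](=O)[O-])cc1)[CH:9]=[O:2]`. Read from left to right, both reactions drawn here are of one class: each is a four-electron ring opening of a 2H-oxete.

Common to the fluoro member and the 4-nitrophenyl member: the reactant is a four-membered ring of one oxygen and three carbons, with one double bond in the ring. Going round it, O2 is bonded to C8 and to C9, C9 is double-bonded to C4, and C4 is bonded to C8, which completes the ring. C8 is the saturated ring carbon and carries two methyl groups; C9 carries one hydrogen. The bond that breaks is O2-C8, and the ring opens there. No bond forms between atoms that were apart in the reactant. In the drawing, O2-C9 rises to a double bond, C4-C8 rises to a double bond, and C9-C4 drops to a single bond.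

The one group that is changed sits on C4. In the fluoro member it is a single fluorine atom bonded directly to C4. In the 4-nitrophenyl member it is a benzene ring joined to C4 through one ring carbon, with a nitro group on the ring carbon opposite. C4 is next to C8, the carbon end of O2-C8, and it is an atom of C4-C8 and of C9-C4.

Each product is an open-chain aldehyde: O2 is the carbonyl oxygen on C9, and C4 is double-bonded to C8, which keeps its two methyl groups. C4 still carries the fluorine in the fluoro member and the 4-nitrophenyl group in the 4-nitrophenyl member.

One set of geometries, from the gas phase, serves both media; no lower barrier is named where the two lie within 1.0 kcal/mol; the barriers are given in electronic energy, all of them at B3LYP-D3(BJ)/def2-SVP; either member's barrier starts from the reactant at its lowest located minimum. For the fluoro member the barrier in the gas phase is 25.7 kcal/mol, for the 4-nitrophenyl member it is 23.6 kcal/mol; the 4-nitrophenyl member's is the lower by 2.1 kcal/mol. In a conductor-like polarizable continuum model of acetonitrile the calculation gives 23.7 kcal/mol for the fluoro member and 20.9 kcal/mol for the 4-nitrophenyl member; the gap is 2.8 kcal/mol, and the lower barrier is the 4-nitrophenyl member's. Set against the gas phase, the conductor-like model of acetonitrile moves the fluoro member's barrier by -2.0 kcal/mol and the 4-nitrophenyl member's by -2.7 kcal/mol; the 4-nitrophenyl member's barrier less the fluoro member's makes a gap of -2.1 kcal/mol before the change and of -2.8 kcal/mol after, a move of 0.7 kcal/mol. With 368 pairs of 264 reactions of this class counted, 1.8 kcal/mol is the median size of a barrier's move and 0.4 kcal/mol that of a gap's; eight of ten gaps move by 0.9 kcal/mol or less; where the gap is called in the gas phase, in 296 pairs, the order holds in the conductor-like model of acetonitrile in 287, turns in none and is too close to call in 9; this pair is one of those counted. When a further pair of the class is taken up, take the gap in the gas phase as the estimate of the gap in the conductor-like model of acetonitrile, usually to within 0.9 kcal/mol; a single barrier is another matter: its median move, 1.8 kcal/mol, is at least twice the gap's, 0.4 kcal/mol; what is counted is what the change of medium does to a pair's gap, not the error of the continuum model. This pair's own move of the gap, 0.7 kcal/mol, lies within the 0.9 kcal/mol that covers eight cases of ten; the order of the two holds, with the 4-nitrophenyl member the lower in the gas phase as in the conductor-like model of acetonitrile.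

How often such an estimate holds was counted on some computed cases of the class; for further cases it may hold less often.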